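We begin at the reactant end of the path, before any bond has started to change. The reaction as drawn is `Clc1ccc([C@@H:9]2[CH:3]=[CH:7][CH2:2][N:1]=[N:8]2)cc1>>Clc1ccc(/[CH:9]=[CH:3]/[CH:7]=[CH2:2])cc1.[N:1]#[N:8]`. As drawn, from left to right, this step is a retro-Diels-Alder loss of dinitrogen from a 3,6-dihydropyridazine to a diene.

What is the reactant made of? It is one ring of six atoms, and going round it gives C9, C3, C7, C2, N1, N8 and back to C9. The ring holds a carbon-carbon double bond between C3 and C7 and a nitrogen-nitrogen double bond between N1 and N8. The other ring bonds, C9-C3, C7-C2, C2-N1 and C9-N8, are single as drawn.

What sits on these atoms? C9 is bonded to N8 and C3, and it carries one hydrogen and a chlorophenyl group, with the chlorine para to the point of attachment. C9 is the one stereocentre of the reactant as drawn. C2 is a methylene carbon, bonded to N1 and C7, with two hydrogens and no other group. C3 and C7 each carry one hydrogen. N1 and N8 carry nothing beyond their ring bonds. The two nitrogens differ in their neighbours: N8 is attached to the carbon that bears the aryl group, N1 to the methylene carbon.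

Which bonds break? Two do, C9-N8 and C2-N1, both between carbon and nitrogen. These are the two links that tie the nitrogen pair to the carbon chain. No bond between a new pair of atoms forms, and every other change lies between atoms already joined.

What becomes of the atoms left behind? The four carbons C9, C3, C7 and C2 leave as an open chain. C9-C3 rises to a double bond, C7-C2 rises to a double bond, and C3-C7 drops to a single bond. N1-N8 rises to a triple bond, and that pair of atoms leaves as dinitrogen.

What does the product chain look like as drawn? The diene carries the chlorophenyl group on C9 at one end and finishes at the other end in the methylene group C2. The double bond between C9 and C3 is drawn as the E isomer. C9 has three neighbours in the product, and the stereocentre of the reactant is gone. One molecule has become two.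

Energies are electronic, at B3LYP-D3(BJ)/def2-SVP in the gas phase, counted from the minimum at the reactant end of the path; how far a bond has come means the share made of its change in Wiberg bond order between the path's two ends. The barrier comes to 5.8 kcal/mol, the reaction energy to -36.8 kcal/mol. The saddle point in numbers: C9-N8 1.91 Å (bond order 0.54) and C2-N1 1.68 Å (bond order 0.71).

The 274 steps of its class, computed alike, have a median of 38% for how far the two breaking bonds have come at the saddle point, and eight of ten lie between 35% and 41%; here it is 34% on the mean: this step lies at the lower edge of that span, within a point of its end. Up to a reaction energy of -31.5 kcal/mol, their median, these steps make up the more downhill half, with saddle points at a median of 38%; the other half at 39%: within a point of each other: in this class the two halves do not part; this step is of the more downhill half. Its class beside two others computed alike, in the order of their median reaction energies; each gives that median and the median of how far the bonds have come at the saddle points: this step's own class, 274 steps: -31.5 kcal/mol, 38%; 43 steps of the kind a retro-Diels-Alder loss of an alkene from a bicyclooctadiene to an arene: -10.3 kcal/mol, 50%; 508 steps of the kind a [1,5]-sigmatropic hydrogen shift: -3.4 kcal/mol, 49%. On a next step of this step's class allow for 3 points to either side of the class's median: eight of ten or more of its steps lie within that.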